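Read from the drawing `c1([cH:4][cH:2]nc(n1)Nc1ccc(C#N)c(OCC=C(C)C)c1)OC.[CH3:9]>>C(C=C(C)C)Oc1cc(NC2=N[CH:2][C@H:4](C(OC)=N2)[CH3:9])ccc1C#N`, C4 sits between C2 and the ring carbon bearing the methoxy group, while C2 is bonded to a ring nitrogen. C4 and C2 each bear one hydrogen. The carbon between the two ring nitrogens bears an amino nitrogen, which links the ring to a benzene ring with a cyano group and a prenyloxy group. The methyl radical brings C9. One bond forms, C4-C9, and none breaks. In the product C4-C2 becomes a single bond, and C2 carries the unpaired electron.

In kind, the step is an attack of a small carbon radical at a carbon of a six-membered aromatic ring.

The forecaster reasoned that the step would disrupt the aromatic ring and carry a real intrinsic barrier despite the strong new bond. The forecaster thought that the radical left at C2 would be delocalized through the adjacent nitrogen and the imine-like carbon. It judged that the distant aryl group should have almost no influence. The electronic barrier was expected to resemble that for methyl addition to a simple arene. The forecaster argued that joining two species into one would add a free-energy cost from lost translational and rotational entropy. The forecaster inferred that a moderately exothermic step of this kind should have a long forming bond at the transition state.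

The ring of the substrate shows C4-C2 at 1.37 Å at the path's reactant end. Next comes C4-C9 measuring 2.20 Å in the transition state, alongside C4-C2 measuring 1.39 Å at the transition state. The guess of 2.28 Å for C4-C9 proved 0.08 Å too long. The new bond and the ring bond then appear as C4-C9 measuring 1.54 Å at the path's end and C4-C2 measuring 1.50 Å at the end of the path.

How high is the barrier? Barriers count from the separate molecules, as gas-phase free energy (1 atm, 298 K, low modes after Grimme). Behind both geometries and energies stands the neural network potential OrbMol v2. The calculation arrives at an 18.8 kcal/mol barrier. The blind guess of 18.5 kcal/mol for the barrier came out 0.3 kcal/mol too low. For the step as a whole, the computed balance is a reaction energy that comes to -5.6 kcal/mol between the separated, relaxed molecules of the two sides. The path was traced from one starting conformer. The potential mimics ωB97M-V with def2-TZVPD. The energy of the separated reactants was raised by four tenths of a kcal/mol, a correction fitted to DFT on steps of this kind.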